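I start with what the forecaster could see, and what it could not. It had the structures, the bonds that change, the level and the medium. It had no number of the calculation. I take the same view of the drawing: `C[C:7](=[CH2:8])[CH2:1][S@@:6](C)=[N:5]C(=O)CC#N>>C[C:7]([CH2:8][N:5](C(=O)CC#N)[S:6]C)=[CH2:1]`. As drawn, from left to right, this step is a [2,3] rearrangement of an allyl sulfilimine to an N-allyl sulfenamide.

I read the left side. C1 is a methylene carbon joined to S6. S6 also bears a methyl group and a double bond to N5. N5 carries the cyanoacetyl group. C7 bears a methyl group and is double-bonded to C8, a methylene end. Now the right side. N5 is joined to C8 and to S6, and S6 keeps its methyl group. So C8-N5 forms and C1-S6 breaks. C8-C7 and N5-S6 drop to single bonds, and C7-C1 rises to a double bond. I commit to that reading of the drawing and go on.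

Now the forecaster's reasoning. The forecaster reasoned that the cyanoacetyl group would pull electron density away from N5. It reasoned that N5 would then be a weaker nucleophile toward C8 and that the barrier would go up. The forecaster thought the methyl group on C7 would help a little. The forecaster expected the neutral product to lie below the charge-separated reactant. It reasoned that a downhill step through an organised cyclic array would have an early transition state. It pictured C1-S6 as stretched and C8-N5 as only partly formed. The forecaster concluded with one figure for the barrier and one length for each of these two bonds.

The structures stop here. I go to the calculation. Unless the sentence names something else, read every energy as free energy (low modes after Grimme, 1 atm) at ωB97M-V/def2-TZVP on geometries from B3LYP-D3(BJ)/def2-SVP in the gas phase and every barrier as measured from the minimum at the reactant end of the path.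

How high is the climb? The climb comes out as a 17.5 kcal/mol barrier at ωB97M-V/def2-TZVP//B3LYP-D3(BJ)/def2-SVP in the gas phase, in free energy (low modes after Grimme, 1 atm), above the minimum at the reactant end of the path. The blind forecast of 21.0 kcal/mol for the barrier in free energy (low modes after Grimme, 1 atm) above the minimum at the reactant end of the path at ωB97M-V/def2-TZVP//B3LYP-D3(BJ)/def2-SVP in the gas phase turned out 3.5 kcal/mol too high. How many stages are there? The path has a single stage. The whole step comes to a -24.6 kcal/mol reaction energy at ωB97M-V/def2-TZVP//B3LYP-D3(BJ)/def2-SVP in the gas phase, in free energy (low modes after Grimme, 1 atm), between the minima at the two ends of the path.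

Now the breaking bond. The optimised structures have C1-S6 measuring 1.85 Å at the reactant end of the path and C1-S6 measuring 2.26 Å at the transition state. The forecast of 2.35 Å for C1-S6 turned out 0.09 Å too long, which counts as a hit.

Then the forming bond. I read C8-N5 measuring 1.47 Å at the product end of the path and C8-N5 measuring 2.37 Å at the transition state. The forecast of 2.15 Å for C8-N5 turned out 0.22 Å too short.

Lengths alone will not do. I need two more quantities, and I define them once: the bond orders are of Wiberg's kind, in the IAO basis and the charges are IAO charges, at B3LYP-D3(BJ)/def2-SVP. I take the charges atom by atom, each at two points. On sulfur I find a charge of 0.86 e on S6 at the reactant end of the path and a charge of 0.62 e on S6 at the transition state. Nitrogen pairs a charge of -0.69 e on N5 at the reactant end of the path with a charge of -0.59 e on N5 at the transition state. At one allyl end I note a charge of -0.28 e on C8 at the reactant end of the path and a charge of -0.20 e on C8 at the transition state. At the other I note a charge of -0.34 e on C1 at the reactant end of the path and a charge of -0.28 e on C1 at the transition state.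

Now the bond orders. The breaking bond stands at a C1-S6 bond order of 0.49, and the forming bond at a C8-N5 bond order of 0.20. The allyl frame shows a C7-C1 bond order of 1.30 and a C8-C7 bond order of 1.60.

How far has each bond come? C1-S6 has made 44% of its change in bond order, and C8-N5 has made 20% of its change in bond order. C1-S6 is further along than C8-N5 at the transition state. The two forming and breaking bonds have made 32% of their change in bond order on average at the transition state. On the look of the transition state, the blind forecast that the transition state would be early holds: the transition state is early.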